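Could you take me through this step, from the drawn structures onward?

Gladly. We take it slowly and start at the reactant end of the path, with the anion `COC[C:7](COC)([C:3](=[O:1])[O-:5])[N+:9](=O)[O-]`. Look at the central carbon, C7. It carries four groups: two identical methoxymethyl arms, the carboxylate carbon C3, and the nitrogen N9 of the nitro group. Each arm is a methylene group joined through an oxygen to a methyl group. C3 is bonded to three atoms, namely C7, O1 and O5. It is drawn with a double bond to O1 and a single bond to O5, and O5 bears a negative formal charge. N9 bears a positive formal charge, with one oxygen joined by a double bond and the other joined by a single bond and carrying a negative formal charge. Now read the whole step as drawn: `COC[C:7](COC)([C:3](=[O:1])[O-:5])[N+:9](=O)[O-]>>COC[C:7](COC)=[N+:9]([O-])[O-].[C:3](=[O:1])=[O:5]`.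

The step drawn here, read from left to right, is a loss of carbon dioxide from a nitroacetate anion.

Compare the two sides atom by atom. On the product side C3 stands apart from C7, in `[O:1]=[C:3]=[O:5]`, with O1 and O5 both drawn double-bonded to it. C7 keeps its two arms in `COC[C:7](COC)=[N+:9]([O-])[O-]`, and N9 there carries two oxygens that each bear a negative formal charge, beside its own positive one. The drawing asks for these changes. C3-C7 breaks. O5-C3 rises to a double bond. C7-N9 rises to a double bond. The double bond from N9 to oxygen drops to a single bond.

To follow them along the path we need a common scale. Energies are given in electronic energy at B3LYP-D3(BJ)/ma-def2-SVP (with p functions on hydrogen) in a conductor-like polarizable continuum model of water and a barrier is counted from the minimum at the reactant end of the path, unless something else is named; the geometries were optimised in that medium too. Bond orders are Wiberg bond orders in the IAO basis. The path runs in one stage.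

Keep your eye on C3-C7 in the computed path: once 1% of the stretch of the path in which the bonds change lies behind, the electronic energy at B3LYP-D3(BJ)/ma-def2-SVP (with p functions on hydrogen) in a conductor-like polarizable continuum model of water has come to 1.5 kcal/mol above the minimum at the reactant end of the path; C3-C7 measures 1.66 Å (bond order 0.78).

Where on the path does C3-C7 reach the middle of its change? C3-C7 reaches half of its change at 46% of the stretch of the path in which the bonds change.

With C3-C7 in mind, where does the transition state lie? The transition state lies at 64% of that stretch.

How high is the barrier to breaking C3-C7? The calculation gives a barrier of 11.1 kcal/mol in electronic energy above the minimum at the reactant end of the path at B3LYP-D3(BJ)/ma-def2-SVP (with p functions on hydrogen) in a conductor-like polarizable continuum model of water. Beside it stands a barrier of 15.3 kcal/mol in electronic energy above the minimum at the reactant end of the path at ωB97M-V/def2-TZVP//B3LYP-D3(BJ)/ma-def2-SVP (with p functions on hydrogen) in a conductor-like polarizable continuum model of water.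

How far has the bond change come at the transition state? Judged by how far the bond change has come at the transition state, 72% (under 40% early, over 60% late), the transition state is late; the per cent of the stretch says where it lies on the way, which is another measure.

Look again at C3-C7 at that point: once 64% of the stretch of the path in which the bonds change lies behind, the electronic energy at B3LYP-D3(BJ)/ma-def2-SVP (with p functions on hydrogen) in a conductor-like polarizable continuum model of water has come to 11.1 kcal/mol above the minimum at the reactant end of the path; C3-C7 measures 2.26 Å (bond order 0.23).

The path goes on beyond the point at 64% of that stretch: the energy there is still 6.4 kcal/mol above the minimum at the product end of the path. The step as a whole has a reaction energy that comes to 4.7 kcal/mol in electronic energy between the minima at the two ends of the path at B3LYP-D3(BJ)/ma-def2-SVP (with p functions on hydrogen) in a conductor-like polarizable continuum model of water.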